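`[H]/N=[CH:7]\[C:2](N)=[C:5](\C)[NH:4]C`

Can you find the bond to be made, N4-C7, and the two to be broken, C2-C7 and N4-C5, in `[H]/N=[CH:7]\[C:2](N)=[C:5](\C)[NH:4]C>>[H]/N=[CH:7]\[NH:4]C.C[C:5]#[C:2]N`? The bonds that change in this step: a carbon-nitrogen bond forms, a carbon-carbon bond breaks, a carbon-nitrogen bond breaks and a carbon-carbon double bond becomes a triple bond; the members of its class, steps that start from one molecule, drawn from a public data set and recomputed here, share this pattern. The sorting looks at the changing bonds and at which of them share an atom, at nothing beyond in the molecule; the members hold up to 10 non-hydrogen atoms.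

Start with the molecule you are given: an open chain with no ring as drawn and no formal charge. What sits on C7? One hydrogen, a double bond to an imine nitrogen that bears its own hydrogen, and the single bond to C2. C2 holds an amino group and a double bond to C5. C5 carries a methyl group and N4, and N4 in turn bears one hydrogen and a methyl group. Which atoms take part in the change? N4, C5, C2 and C7: at the saddle point they form a ring of four atoms. And what comes out? Two molecules, `[H]/N=[CH:7]\[NH:4]C` and `C[C:5]#[C:2]N`. One is a formamidine, in which C7 now bears N4 where C2 stood. In the other, C2-C5 rises to a triple bond, with C2 bearing only its amino group and C5 only its methyl group.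

Geometries from B3LYP-D3(BJ)/def2-SVP; on them electronic energies in the gas phase, barriers from the minimum at the reactant end of the path. From B3LYP-D3(BJ)/def2-SVP to ωB97M-V/def2-TZVP this step's barrier goes from 81.6 kcal/mol to 84.0 kcal/mol: by +2.4 kcal/mol. Its class, 56 steps computed alike, has a median of +0.5 kcal/mol for that change, with eight of ten from -3.4 kcal/mol to +5.5 kcal/mol: this step lies inside that span. In the median the class hardly moves, by +0.5 kcal/mol: what matters is the allowance; for a next step computed alike expect the barrier at ωB97M-V/def2-TZVP within 5.0 kcal/mol of its barrier at B3LYP-D3(BJ)/def2-SVP plus the class's median: it held in eight of ten or more of these steps. On this step itself the barrier at B3LYP-D3(BJ)/def2-SVP lies 2.4 kcal/mol from the one at ωB97M-V/def2-TZVP; the median added brings it to 82.1 kcal/mol, 1.9 kcal/mol away: within the allowance. This step is one of the 56 steps counted.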